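`Cl/[CH:5]=[CH:9]/[CH:1]=[CH2:2].N#C/[CH:6]=[CH:8]\C#N>>N#C[C@H:6]1[CH2:2][CH:1]=[CH:9][C@H:5](Cl)[C@H:8]1C#N`

`C/[CH:5]=[CH:9]/[CH:1]=[CH2:2].N#C/[CH:6]=[CH:8]\C#N>>C[C@@H:5]1[CH:9]=[CH:1][CH2:2][C@@H:6](C#N)[C@H:8]1C#N`

Each of the two reactions drawn here, read from left to right, is a Diels-Alder reaction.

One group is swapped between these two drawings, and it is the group on C5: the chloro member carries a chlorine atom there, the methyl member a methyl group. Everything else on the page stays put. Each diene is an open chain of four carbons in the row C5, C9, C1, C2, with double bonds at C9-C5 and C2-C1. C2 is a plain methylene end, and C5 is the substituted end. The partner in both reactions is the same small alkene: C6 and C8 are joined by a double bond, and each of these two carbons bears a cyano group. Two bonds form in each reaction, C2-C6 and C5-C8, so a ring closes. C9-C5, C2-C1 and C6-C8 each drop to a single bond, and C1-C9 rises to a double bond. The changed group therefore sits directly on a reacting atom, one that gains a new bond to C8. Each product is a six-membered carbon ring with its one double bond at C1-C9. It has cyano groups on C6 and C8, and the chloro or methyl group on C5, the ring neighbour of C8.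

All barriers here are electronic energies in the gas phase; two barriers that lie 1.0 kcal/mol or less apart count as too close to call; both levels are asked on one set of geometries, optimised at B3LYP-D3(BJ)/def2-SVP; either member's barrier starts from the separated molecules.

The barriers at B3LYP-D3(BJ)/def2-SVP are 12.2 kcal/mol for the chloro member and 10.1 kcal/mol for the methyl member; the methyl member's is the lower by 2.1 kcal/mol.

At B3LYP-D3(BJ)/def2-TZVP, the chloro member has a barrier of 15.6 kcal/mol and the methyl member one of 13.1 kcal/mol: the methyl member has the lower one, by 2.5 kcal/mol.

The change from B3LYP-D3(BJ)/def2-SVP to B3LYP-D3(BJ)/def2-TZVP moves the chloro member's barrier by +3.4 kcal/mol and the methyl member's by +3.0 kcal/mol; taken as the methyl member's barrier less the chloro member's, the gap is -2.1 kcal/mol at B3LYP-D3(BJ)/def2-SVP and -2.5 kcal/mol at B3LYP-D3(BJ)/def2-TZVP, a move of 0.4 kcal/mol.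

For the 3,505 pairs counted in this class, which 3,749 reactions make up, barriers move by 4.1 kcal/mol in the median, gaps by 0.3 kcal/mol, each taken without its sign; in eight of ten pairs the gap moves by 0.7 kcal/mol at most; counted over the 2,051 pairs whose gap is called at B3LYP-D3(BJ)/def2-SVP: the same order at B3LYP-D3(BJ)/def2-TZVP in 1,809, the other order in 2, too close to call in 240; this pair is among those counted.

When a further pair of the class is taken up, carry the gap over from B3LYP-D3(BJ)/def2-SVP to B3LYP-D3(BJ)/def2-TZVP unchanged and allow 0.7 kcal/mol, which covers eight cases of ten; a barrier by itself moves by 4.1 kcal/mol in the median, at least twice as far as a gap (0.3 kcal/mol); how true either level is lies outside these numbers.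

This pair's own move of the gap, 0.4 kcal/mol, lies within the 0.7 kcal/mol of eight in ten; the order of the two holds, with the methyl member the lower at B3LYP-D3(BJ)/def2-SVP as at B3LYP-D3(BJ)/def2-TZVP.

How often such an estimate holds was counted on some computed cases of the class; for further cases it may hold less often.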